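Look at the two molecules as drawn before anything else. The first is `C#[C:8][C:7](C)=O`. Its carbon C7 carries a carbonyl oxygen and a methyl group, and it is joined by a single bond to C8, one end of a terminal triple bond. The second is `N/[CH:2]=[CH:9]\N`. Here C2 and C9 share a double bond, and each of them bears an amino group and a hydrogen. Now look at the product, `C#[C:8][CH:9](N)[CH:2](N)[C:7](C)=O`. What must happen to get there? C7-C2 forms and C8-C9 forms, while C7-C8 breaks. The two alkene carbons end up between the acyl carbon and the alkynyl carbon, and the reacting atoms make a ring of four atoms at the transition state.

What would you say from the structures alone? A forecaster who saw no numbers tried it. The forecaster reasoned that the amino groups should make C2 and C9 nucleophilic and that the carbonyl should make C7 the site of attack. It reasoned that an alkynyl carbon could carry negative charge tolerably when it departs. The forecaster therefore expected C2 to bond to C7 at the start. It expected C7-C8 to give way next and C8-C9 to close at the end. The path was expected to run in two stages, attack and then fragmentation with recombination. The forecaster judged that the transition state should be central, since breaking would have to proceed before the closing bond could pay for it. It also expected a costly climb, because a carbon-carbon single bond would be cut with little compensation at the top.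

Now we walk the path. Two conventions come before any number. For the energies, unless something else is named, an energy here is an electronic energy at B3LYP-D3(BJ)/def2-SVP in the gas phase, and a barrier is counted from the complex of the two partners. For the bonding, the bond orders are of Wiberg's kind, in the IAO basis and the charges are IAO charges.

Where do the four atoms stand at the reactant end? Watch the two gaps between the partners and the bond within the ynone: 1% into the stretch of the path in which the bonds change, the electronic energy at B3LYP-D3(BJ)/def2-SVP in the gas phase stands at 8.5 kcal/mol above the complex of the two partners; C7-C2 is 2.36 Å long (bond order 0.15), C8-C9 is 2.78 Å long (0.01), C7-C8 is 1.46 Å long (1.02).

Do the bonds change together or one after the other? As for the two new bonds, along the path C8-C9 lags behind C7-C2. The bond inside the ynone is covered as well: along the path C7-C8 lags behind C7-C2. On the remaining pair, the blind forecast that C7-C8 would change before C8-C9 along the path stays open: the calculation does not settle it.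

Does the path pause along the way? The forecast that the path would run in two stages does not hold: the path runs in one stage.

Where is the top? The transition state comes at 59% of the stretch of the path in which the bonds change. As to its character, the blind forecast that the transition state would be central holds: judged by how far the bond changes have come, the transition state is central.

How high is it? At the top the calculation arrives at a barrier in electronic energy above the complex of the two partners at B3LYP-D3(BJ)/def2-SVP in the gas phase that comes to 39.7 kcal/mol. A second functional on the same geometry yields a barrier in electronic energy above the complex of the two partners at ωB97M-V/def2-TZVP//B3LYP-D3(BJ)/def2-SVP in the gas phase that comes to 40.2 kcal/mol. For the height, the blind forecast of 45.0 kcal/mol for the barrier in electronic energy above the complex of the two partners at B3LYP-D3(BJ)/def2-SVP in the gas phase lies 5.3 kcal/mol over the calculated value.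

Finally, go to the product end and look at the same three distances once again: 99% into the stretch of the path in which the bonds change, the electronic energy at B3LYP-D3(BJ)/def2-SVP in the gas phase stands at 2.8 kcal/mol above the complex of the two partners; C7-C2 is 1.54 Å long (bond order 0.93), C8-C9 is 1.62 Å long (0.92), C7-C8 is 2.31 Å long (0.06).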